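I start from the step as drawn: `CC(=O)c1ccc[c:5]([O:7]/[C:8](C(F)(F)F)=[N:1]/C)c1>>CC(=O)c1ccc[c:5]([N:1](C)[C:8](C(F)(F)F)=[O:7])c1`

What sits on the reacting atoms? C5 is a carbon of the benzene ring, and it carries O7. An acetyl group stands meta to C5 on that ring. O7 is bonded to C8. C8 carries a trifluoromethyl group and a double bond to N1. N1 carries a methyl group. On the right side of the arrow, N1 sits on C5 and keeps its methyl group, and C8 is a carbonyl carbon with O7.

As drawn, from left to right, this step is a Chapman rearrangement.

I read the changes off the drawing. C5-N1 forms. C5-O7 breaks. O7-C8 rises to a double bond. C8-N1 drops to a single bond. So the ring carbon C5 trades O7 for N1.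

Now my questions. How high is the saddle point between these two ends? What becomes of that number as I go from one kind of energy to the next? From where do I count it? And where does the step lead?

I fix the convention now: what follows is electronic energy at ωB97M-V/def2-TZVP on geometries from B3LYP-D3(BJ)/def2-SVP in the gas phase, with each barrier counted from the reactant at its lowest located minimum, wherever nothing else is named.

The saddle point stands at a barrier that comes to 43.3 kcal/mol in electronic energy above the reactant at its lowest located minimum at ωB97M-V/def2-TZVP//B3LYP-D3(BJ)/def2-SVP in the gas phase. I take that as my reference and go through the kinds of energy one at a time.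

Zero-point energy is the vibrational energy that a molecule keeps even in its lowest vibrational state. With that term included, I get a barrier that comes to 41.4 kcal/mol in electronic energy with zero-point energy above the reactant at its lowest located minimum at ωB97M-V/def2-TZVP//B3LYP-D3(BJ)/def2-SVP in the gas phase.

Enthalpy is the next kind. Here the calculation has a barrier that comes to 41.4 kcal/mol in enthalpy above the reactant at its lowest located minimum at ωB97M-V/def2-TZVP//B3LYP-D3(BJ)/def2-SVP in the gas phase.

Free energy comes next, and I begin with the harmonic treatment. That treatment yields a barrier that comes to 41.8 kcal/mol in free energy (harmonic, 1 atm) above the reactant at its lowest located minimum at ωB97M-V/def2-TZVP//B3LYP-D3(BJ)/def2-SVP in the gas phase.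

Now I turn to the treatment of low modes. Free energy on that footing comes out as a barrier that comes to 41.5 kcal/mol in free energy (low modes after Grimme, 1 atm) above the reactant at its lowest located minimum at ωB97M-V/def2-TZVP//B3LYP-D3(BJ)/def2-SVP in the gas phase.

The standard state is the last thing to vary. Harmonic free energy at the other standard state is a barrier that comes to 41.8 kcal/mol in free energy (harmonic, 1 M) above the reactant at its lowest located minimum at ωB97M-V/def2-TZVP//B3LYP-D3(BJ)/def2-SVP in the gas phase. With the low modes treated as before, that standard state carries a barrier that comes to 41.5 kcal/mol in free energy (low modes after Grimme, 1 M) above the reactant at its lowest located minimum at ωB97M-V/def2-TZVP//B3LYP-D3(BJ)/def2-SVP in the gas phase.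

Next, the starting point of the count. One molecule goes in and one molecule comes out. Every barrier so far starts from the reactant at its lowest located minimum. I now ask what the count gives from a second starting point. There the saddle point stands at a barrier that comes to 44.4 kcal/mol in electronic energy above the minimum at the reactant end of the path at ωB97M-V/def2-TZVP//B3LYP-D3(BJ)/def2-SVP in the gas phase.

Where does the step lead? The path ends with a reaction energy of -18.2 kcal/mol in electronic energy between the minima at the two ends of the path at ωB97M-V/def2-TZVP//B3LYP-D3(BJ)/def2-SVP in the gas phase. A second calculation has a reaction energy of -19.5 kcal/mol in electronic energy between the minima at the two ends of the path at B3LYP-D3(BJ)/def2-SVP in the gas phase.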